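As drawn, `[CH2:7]=[CH:6]/[CH:8]=[CH:9]/c1cccs1` is a chain of four carbons, C9, C8, C6 and C7, with a thienyl group on C9 and an unsubstituted methylene end at C7. Its partner `[CH2:2]=[CH2:1]` carries hydrogen alone on C1 and C2. On the way to `[CH:6]1=[CH:8][C@H:9](c2cccs2)[CH2:1][CH2:2][CH2:7]1`, C7-C2 forms and C9-C1 forms, C6-C8 rises to a double bond, and C7-C6, C8-C9 and C2-C1 each drop to a single bond. A six-membered carbocycle results, and C9, now saturated, bears the thienyl group.

The forecaster reasoned that a two-carbon partner lacking any withdrawing group should leave a wide frontier-orbital gap. It reasoned that the thienyl group would donate into the four-carbon chain and close that gap somewhat. The forecaster thought that the extended chain would have to pay for turning into the s-cis form. On balance the barrier was expected somewhat under that of the unsubstituted parent pair. For the reaction energy, the forecaster argued that the exchange of two pi bonds for two sigma bonds should release much energy. It reasoned that the loss of conjugation between thienyl ring and chain would take some of that release back.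

A convention is needed at this point: energies are given in electronic energy at ωB97M-V/def2-TZVP//B3LYP-D3(BJ)/def2-SVP in the gas phase, unless something else is named, and a barrier is counted from the separated molecules. For this saddle point the calculation gives a barrier in electronic energy above the separated molecules at ωB97M-V/def2-TZVP//B3LYP-D3(BJ)/def2-SVP in the gas phase that comes to 21.7 kcal/mol. The blind forecast of 22.5 kcal/mol for the barrier in electronic energy above the separated molecules at ωB97M-V/def2-TZVP//B3LYP-D3(BJ)/def2-SVP in the gas phase lies 0.8 kcal/mol over the calculated value and counts as a hit. Regarding the two sides of the equation, the blind forecast of -39.0 kcal/mol for the reaction energy in electronic energy between the separate, relaxed molecules of the two sides at ωB97M-V/def2-TZVP//B3LYP-D3(BJ)/def2-SVP in the gas phase lies 4.6 kcal/mol over the calculated value.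

The kind of energy comes next. Zero-point energy is the vibrational energy that a molecule keeps even in its ground vibrational state. Once it is included, going from electronic energy to electronic energy with zero-point energy at B3LYP-D3(BJ)/def2-SVP in the gas phase raises the barrier, counted from the separated molecules, by 2.3 kcal/mol. In enthalpy one finds a barrier in enthalpy above the separated molecules at ωB97M-V/def2-TZVP//B3LYP-D3(BJ)/def2-SVP in the gas phase that comes to 22.7 kcal/mol. The harmonic free energy yields a barrier in free energy (harmonic, 1 atm) above the separated molecules at ωB97M-V/def2-TZVP//B3LYP-D3(BJ)/def2-SVP in the gas phase that comes to 35.5 kcal/mol. With the low modes and the standard state both changed, the same saddle point has a barrier in free energy (low modes after Grimme, 1 M) above the separated molecules at ωB97M-V/def2-TZVP//B3LYP-D3(BJ)/def2-SVP in the gas phase that comes to 33.9 kcal/mol.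

The remaining choice is the starting point of the count. From the other zero the result is a barrier in electronic energy above the complex of the two partners at ωB97M-V/def2-TZVP//B3LYP-D3(BJ)/def2-SVP in the gas phase that comes to 21.5 kcal/mol. At the level of the geometry, the barrier in electronic energy at B3LYP-D3(BJ)/def2-SVP in the gas phase counted from the complex of the two partners and that counted from the separated molecules lie 0.6 kcal/mol apart, which counts as about the same. One caution: in a basis of this size each partner borrows the other's basis functions once the two are close, which lowers the complex and the transition state by a few kcal/mol against the separated molecules (basis-set superposition).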